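The task is to follow the step `c1ccc([N-:4][N+:7]#[CH:6])cc1.C[CH:3]=[CH2:5]>>C[C@H:3]1[N:4](c2ccccc2)[N:7]=[CH:6][CH2:5]1` along its path, from the reactant end to the product end, and to state where the transition state lies and how high the barrier stands.

Two bonds have to be made: C6-C5 forms and N4-C3 forms, and no bond is drawn as broken. C5-C3 drops to a single bond. C6-N7 is drawn triple on the left and double on the right.

The one reactant, `c1ccc([N-:4][N+:7]#[CH:6])cc1`, carries a phenyl group on N4, which bears a formal negative charge. N7, next to it, bears a formal positive charge, and C6, at the other end of this chain of three atoms, holds one hydrogen. The other reactant, `C[CH:3]=[CH2:5]`, is a chain of three carbons: the methylene end C5 is double-bonded to C3, and C3 carries the methyl group. New bonds link C6 to C5 and N4 to C3, so a ring closes. The product, `C[C@H:3]1[N:4](c2ccccc2)[N:7]=[CH:6][CH2:5]1`, holds a five-membered ring that runs C3, N4, N7, C6, C5, with the phenyl group on N4 and the methyl group on C3. In this ring N4 and N7 carry no formal charge, and N7 is double-bonded to C6. C3 has four different neighbours: a hydrogen, the methyl carbon, N4 and C5.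

As drawn, from left to right, this step is a 1,3-dipolar cycloaddition of a nitrile imine to an alkene.

The path has a single stage.

On conventions, here the level is B3LYP-D3(BJ)/def2-SVP in the gas phase, energies are told in electronic energy and a barrier is measured from the complex of the two partners, save where something else is named. Charges are IAO charges and bond orders are Wiberg bond orders in the IAO basis.

Take the pairs C6 and C5, N4 and C3: the point at 1% of the stretch of the path in which the bonds change has an electronic energy at B3LYP-D3(BJ)/def2-SVP in the gas phase of 3.8 kcal/mol above the complex of the two partners, with 2.73 Å for C6-C5 (bond order 0.06), 2.78 Å for N4-C3 (0.05).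

Where does the transition state lie? The transition state is reached at 27% of the stretch of the path in which the bonds change.

How high does it stand? The calculation gives a barrier that comes to 7.4 kcal/mol in electronic energy above the complex of the two partners at B3LYP-D3(BJ)/def2-SVP in the gas phase. Beside that figure stands a barrier that comes to 10.3 kcal/mol in electronic energy above the complex of the two partners at ωB97M-V/def2-TZVP//B3LYP-D3(BJ)/def2-SVP in the gas phase.

How far have the two forming bonds come at the transition state? The two forming bonds have made 21% of their change in bond order at the transition state, on average: by that measure (under 40% early, over 60% late) it is early; where it lies on the way, in per cent of the stretch, is another measure.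

What do C6-C5 and N4-C3 show at the next point of the path? The point at 49% of the stretch of the path in which the bonds change has an electronic energy at B3LYP-D3(BJ)/def2-SVP in the gas phase of 1.7 kcal/mol below the complex of the two partners, with 1.90 Å for C6-C5 (bond order 0.67), 2.38 Å for N4-C3 (0.39).

From the point at 49% of that stretch the energy has 57.9 kcal/mol yet to fall to the minimum at the product end of the path. The step as a whole has a reaction energy of -59.6 kcal/mol in electronic energy between the minima at the two ends of the path at B3LYP-D3(BJ)/def2-SVP in the gas phase.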